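Here is the step: `CNC(=O)c1cc(NC(=O)Nc2cccc(C3=NCCN3)c2)cc(N(C[CH:1]=[CH2:5])C(=O)Nc2cccc(C3=NCCN3)c2)[c:4]1>>CNC(=O)c1cc(NC(=O)Nc2cccc(C3=NCCN3)c2)cc2[c:4]1[C@H:1]([CH2:5])CN2C(=O)Nc1cccc(C2=NCCN2)c1`. C1-C4 has to form. C5-C1 falls to a single bond. No bond breaks. The drawing shows an attack of an aryl radical on an allyl group that closes a five-membered ring.

I look at the neighbours now. C4 carries the unpaired electron on the aryl ring. Its two ring neighbours bear the methylamide group and the nitrogen. That nitrogen holds the allyl group and a urea carbonyl. The allyl methylene links the nitrogen to C1, and C5 is the terminal carbon of the double bond. In the product the unpaired electron belongs to C5, and C1 is a stereocentre in the new ring. A second urea stands on the aryl ring, and each urea carries an aryl ring with a cyclic amidine.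

Three questions now. How close are C1 and C4 at the saddle point? How far has C5-C1 stretched there? How high does the barrier lie?

The double bond needs a reference: I note a C5-C1 distance of 1.33 Å at the reactant end. Now the two bonds side by side: the computation gives a C1-C4 distance of 2.25 Å at the saddle point, and beside it a C5-C1 distance of 1.36 Å in the transition state. On the other side of the step I read a C1-C4 distance of 1.52 Å at the product end, with C5-C1 measuring 1.49 Å at the end of the path.

That leaves the energy. For the energies, the zero is the reactant-side minimum, in gas-phase free energy (low modes treated after Grimme, 1 atm and 298 K). Both geometries and energies were produced by OrbMol v2, a neural network potential. I commit to the height: this step has a 3.5 kcal/mol barrier. Where does it finish? The step closes with a reaction energy of -27.0 kcal/mol, from start to end of the path. The path started from a single initial conformer. The potential aims to copy ωB97M-V with def2-TZVPD.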